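`C/[N:1]=[N+:4](\C)[N-:9]C(=O)C(F)(F)F.Br[C:7]#[CH:6]>>C[N:1]1[N:4](C)[N:9](C(=O)C(F)(F)F)[C:7](Br)=[CH:6]1`

`CC[N-:9]/[N+:4](C)=[N:1]/C.Br[C:7]#[CH:6]>>CC[N:9]1[N:4](C)[N:1](C)[CH:6]=[C:7]1Br`

The two reactions drawn here belong to one class: read from left to right, each is a 1,3-dipolar cycloaddition of an azimine to an alkyne.

The trifluoroacetyl member and the ethyl member use the same alkyne and the same chain of three nitrogens. The alkyne is bromoacetylene, with bromine on C7, hydrogen on C6 and a triple bond between the two carbons. The azimine chain runs N1, N4, N9: N1 carries a methyl group and is double-bonded to N4, N4 carries a methyl group and the formal positive charge, and N9 carries the formal negative charge. In both reactions two bonds form, N1-C6 and N9-C7, so each end of the chain joins one end of the alkyne. No bond breaks as drawn; N1-N4 drops to a single bond, and C6-C7 is drawn as a double bond in the products. The one group that is changed sits directly on N9, an atom that gains a bond. In the trifluoroacetyl member it is the trifluoroacetyl group, bound to N9 through its carbonyl carbon; in the ethyl member it is the ethyl group, bound through its methylene carbon. Each product is a neutral five-membered ring of N1, N4, N9, C7 and C6, in which every substituent stays on its atom.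

Every barrier below is an electronic energy in the gas phase; each structure is the one optimised at B3LYP-D3(BJ)/def2-SVP, whatever the level of its energy; a gap is called only where it is larger than 1.0 kcal/mol; both members' barriers are counted from the separated molecules.

The barriers at B3LYP-D3(BJ)/def2-SVP are 7.8 kcal/mol for the trifluoroacetyl member and 12.2 kcal/mol for the ethyl member; the trifluoroacetyl member's is the lower by 4.4 kcal/mol.

At B3LYP-D3(BJ)/def2-TZVP one finds a barrier of 12.8 kcal/mol for the trifluoroacetyl member and of 15.7 kcal/mol for the ethyl member; between the two lies a gap of 2.9 kcal/mol, the trifluoroacetyl member being the lower.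

Between B3LYP-D3(BJ)/def2-SVP and B3LYP-D3(BJ)/def2-TZVP the two barriers move by +5.0 kcal/mol (the trifluoroacetyl member) and +3.5 kcal/mol (the ethyl member); taken as the ethyl member's barrier less the trifluoroacetyl member's, the gap is +4.4 kcal/mol at B3LYP-D3(BJ)/def2-SVP and +2.9 kcal/mol at B3LYP-D3(BJ)/def2-TZVP, a move of 1.5 kcal/mol.

With 532 pairs of 359 reactions of this class counted, a single barrier moves by a median of 5.1 kcal/mol, the gap of a pair by a median of 0.6 kcal/mol, signs left aside; eight of ten gaps keep within 1.4 kcal/mol; counted over the 355 pairs whose gap is called at B3LYP-D3(BJ)/def2-SVP: the same order at B3LYP-D3(BJ)/def2-TZVP in 311, the other order in none, too close to call in 44; the count holds this pair too.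

Where a further pair of the class comes in, carry the gap over from B3LYP-D3(BJ)/def2-SVP to B3LYP-D3(BJ)/def2-TZVP unchanged and allow 1.4 kcal/mol, which covers eight cases of ten; the barriers themselves move at least twice as far: 5.1 kcal/mol in the median against 0.6 kcal/mol; what is counted is how the change of level carries through a pair, not the error of either level.

The gap of this pair moves by 1.5 kcal/mol, which lies beyond the 1.4 kcal/mol of eight in ten; and the order stands: the lower barrier is the trifluoroacetyl member's at B3LYP-D3(BJ)/def2-SVP and at B3LYP-D3(BJ)/def2-TZVP.

How often such an estimate holds was counted on some computed cases of the class; for further cases it may hold less often.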